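The methoxymethyl member: `c1coc([CH2:1][OH:6])n1.COC[CH:3]=[O:2]>>c1coc([CH:1]=[O:6])n1.COC[CH2:3][OH:2]`. The cyclopropyl member: `c1coc([CH2:1][OH:6])n1.C1CC1[CH:3]=[O:2]>>c1coc([CH:1]=[O:6])n1.C1CC1[CH2:3][OH:2]`.

The two reactions shown share their class: either one, taken from left to right as drawn, is an uncatalysed transfer of two hydrogens from an alcohol to a carbonyl group.

Same in both: a five-membered ring with one oxygen and one nitrogen, whose carbon between those two ring atoms bears C1. On the left-hand side, C1 carries H1 and a hydroxyl group, O6 with H6 on it. The partner beside this alcohol is an aldehyde, with its carbonyl group made up of C3 and O2. On the right-hand side, the ring compound is the aldehyde and the partner is the alcohol. The right-hand side has H1-C3 and H6-O2, which the left-hand side lacks; H1-C1 and O6-H6 are gone. C1-O6 rises to a double bond, and C3-O2 drops to a single bond. The one changed group is the substituent on C3: methoxymethyl in the methoxymethyl member, cyclopropyl in the cyclopropyl member. On both sides of each reaction it is bonded directly to C3, one of the atoms whose bonds change. The link to C3 runs through a methylene carbon in the methoxymethyl member, with the ether oxygen one atom further off, and through a ring carbon in the cyclopropyl member.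

Lower means further towards the negative; at 1.0 kcal/mol or less apart, two reaction energies are too close to call; only the medium changes; the reaction energies stay electronic and at B3LYP-D3(BJ)/def2-SVP; reactants and products keep their gas-phase structures, and the solvent model is applied to these in a single-point calculation; for both members the reaction energy is taken between the separate, relaxed molecules of the two sides, right-hand side less left-hand side.

Taken in the gas phase, the reaction energy is -3.0 kcal/mol in the methoxymethyl member's case and 4.5 kcal/mol in the cyclopropyl member's; the methoxymethyl member's reaction energy is the lower of the two, by 7.5 kcal/mol.

In a conductor-like polarizable continuum model of acetonitrile, -2.7 kcal/mol is computed as the reaction energy of the methoxymethyl member, 3.3 kcal/mol as that of the cyclopropyl member: a difference of 6.0 kcal/mol, and the methoxymethyl member lies lower.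

On paper, the cyclopropyl member's reaction forwards and the methoxymethyl member's backwards add up to an exchange, whose energy is the cyclopropyl member's reaction energy less the methoxymethyl member's.

The shifts from the gas phase to the conductor-like model of acetonitrile are +0.3 kcal/mol (the methoxymethyl member) and -1.2 kcal/mol (the cyclopropyl member); with its sign, the difference is +7.5 kcal/mol before and +6.0 kcal/mol after the change, 1.5 kcal/mol apart.

The count for this class covers 242 pairs built from 215 reactions: a pair's difference changes by a median of 0.5 kcal/mol, against 0.8 kcal/mol for a reaction energy alone, both as sizes; in eight pairs out of ten the change is 1.1 kcal/mol or less; a lower member can be named in the gas phase in 153 pairs: in the conductor-like model of acetonitrile the same member is lower in 143, the other in none, and the call is too close in 10; that count includes this pair.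

If the pair is a new one of this class, the difference in the gas phase is kept as the estimate in the conductor-like model of acetonitrile, with 1.1 kcal/mol either way covering eight cases out of ten; in 143 of the 153 ranked pairs the lower member stays the same; for a single reaction energy the median shift is 0.8 kcal/mol, above the difference's 0.5 kcal/mol yet under two times that; the accuracy of the continuum model is not what these counts test.

For this pair the rule is off by 1.5 kcal/mol, a miss outside the 1.1 kcal/mol that covers eight pairs in ten; in the gas phase as in the conductor-like model of acetonitrile, the lower reaction energy belongs to the methoxymethyl member.

How often such an estimate holds was counted on some computed cases of the class; for further cases it may hold less often.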